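`CC(=O)[C@@H:7]([CH2:1]c1ccccc1)[O:8][CH:6]=[O:9]`

A: Start with what sits where. C7 carries an acetyl group and the formate oxygen O8, and its neighbour C1 carries a phenyl ring and H1. C6 is bonded to O8 and has O9 as its carbonyl oxygen. The step as drawn is `CC(=O)[C@@H:7]([CH2:1]c1ccccc1)[O:8][CH:6]=[O:9]>>CC(=O)/[CH:7]=[CH:1]\c1ccccc1.[O:8]=[CH:6][OH:9]`.

B: Which bonds must change?

A: H1-O9 forms, while H1-C1 and C7-O8 break. In the same step C1-C7 rises to a double bond, O8-C6 rises to a double bond and C6-O9 drops to a single bond. At the transition state the reacting atoms form a ring of six atoms. The step drawn here, read from left to right, is an ester pyrolysis (syn elimination of an acid from a carboxylic or carbonic ester).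

B: What would one expect from these structures alone?

A: The forecaster reasoned that the path would run in one stage through a single transition state with no intermediate.

B: And the height of the barrier?

A: The forecaster argued that the acetyl and phenyl groups should lower it. It reasoned that the partial breaking of two strong bonds would still cost energy.

B: Would the bonds keep pace with one another?

A: The forecaster thought that the acetyl group would make C7 electron-poor and that C7-O8 would resist stretching. It expected H1 to loosen readily on the benzylic carbon. It concluded that H1-O9 would change before C7-O8. The forecaster judged that strong bonds and weakly stabilized products would make the transition state late.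

B: Then to the calculation. On what terms do we read it?

A: The level is B3LYP-D3(BJ)/def2-SVP in the gas phase and the energies are given in electronic energy, unless something else is named; a barrier is counted from the minimum at the reactant end of the path. The charges are IAO charges and the bond orders are of Wiberg's kind, in the IAO basis.

B: Where do H1-O9, H1-C1 and C7-O8 stand on the climb?

A: 4% into the stretch of the path in which the bonds change, the electronic energy at B3LYP-D3(BJ)/def2-SVP in the gas phase stands at 19.2 kcal/mol above the minimum at the reactant end of the path; H1-O9 is 1.92 Å long (bond order 0.03), H1-C1 is 1.09 Å long (0.89), C7-O8 is 1.58 Å long (0.83).

B: Where does the transition state lie?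

A: The transition state lies at 62% of the stretch of the path in which the bonds change. The blind forecast that the transition state would be late does not hold: judged by how far the bond changes have come at the transition state, 50% on average (under 40% early, over 60% late), the transition state is central; the per cent of the stretch says where it lies on the way, which is another measure.

B: How high is it?

A: The calculation has a barrier of 53.5 kcal/mol in electronic energy above the minimum at the reactant end of the path at ωB97M-V/def2-TZVP//B3LYP-D3(BJ)/def2-SVP in the gas phase. Beside it stands a barrier of 46.4 kcal/mol in electronic energy above the minimum at the reactant end of the path at B3LYP-D3(BJ)/def2-SVP in the gas phase. The blind forecast of 36.0 kcal/mol for the barrier in electronic energy above the minimum at the reactant end of the path at B3LYP-D3(BJ)/def2-SVP in the gas phase came out 10.4 kcal/mol too low.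

B: Do the bonds change together or one after the other?

A: C7-O8 is half changed at 55% of the stretch of the path in which the bonds change; H1-C1 is half changed at 63% of that stretch; H1-O9 is half changed at 66% of that stretch. At the transition state, C7-O8 is further along than H1-O9. The blind forecast that H1-O9 would change before C7-O8 along the path has the numbers leaning against it: they put C7-O8 ahead, though not by enough on every measure for a firm call. As for the shape of the path, the forecast that the path would run in one stage holds: the path has a single stage.

B: And H1-C1 on the far side of the barrier?

A: 94% into the stretch of the path in which the bonds change, the electronic energy at B3LYP-D3(BJ)/def2-SVP in the gas phase stands at 26.0 kcal/mol above the minimum at the reactant end of the path; H1-O9 is 0.99 Å long (bond order 0.75), H1-C1 is 1.81 Å long (0.07), C7-O8 is 2.23 Å long (0.06). At 94% of that stretch the path is not yet at its end: the energy there lies 22.0 kcal/mol above the minimum at the product end of the path. The step has a reaction energy in electronic energy between the minima at the two ends of the path at B3LYP-D3(BJ)/def2-SVP in the gas phase that comes to 4.0 kcal/mol.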